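`c1ccc([C:7]#[N+:6][S-:2])cc1.CN(C)C(=O)[CH:9]=[CH2:3]`

What does one group on C9 do to this ring closure? I start with the drawings. The dimethylcarbamoyl member is `c1ccc([C:7]#[N+:6][S-:2])cc1.CN(C)C(=O)[CH:9]=[CH2:3]>>CN(C)C(=O)[C@@H:9]1[S:2][N:6]=[C:7](c2ccccc2)[CH2:3]1`. The isopropoxy member is `c1ccc([C:7]#[N+:6][S-:2])cc1.CC(C)O[CH:9]=[CH2:3]>>CC(C)O[C@H:9]1[S:2][N:6]=[C:7](c2ccccc2)[CH2:3]1`. The partner `c1ccc([C:7]#[N+:6][S-:2])cc1` is the same in both. C7 bears the phenyl ring and is bonded to N6, and N6 is bonded to S2. The other molecule carries the double bond C3-C9, with C3 as its methylene end. Two bonds form: C7-C3 and S2-C9. C3-C9 drops to a single bond, and N6-C7 drops from a triple to a double bond. The product holds a five-membered ring.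

Now the change itself. The dimethylcarbamoyl group is joined to C9 through its carbonyl carbon. The isopropoxy group is joined to C9 through its oxygen. Either way the varied group stands on an atom that gains a bond, and C3 is the neighbour of that atom. I have three questions. How high is each barrier? What happens at S2-C9, the bond on the changed carbon? Does anything differ at C7-C3, one atom away?

I need energies now, and I fix their meaning here: the setting, unless another is named: electronic energy, ωB97M-V/def2-TZVP//B3LYP-D3(BJ)/def2-SVP, the gas phase, with a barrier measured from the separated molecules. The barriers come straight from the calculation: from the dimethylcarbamoyl member to the isopropoxy member the barrier in electronic energy above the separated molecules at ωB97M-V/def2-TZVP//B3LYP-D3(BJ)/def2-SVP in the gas phase goes up by 3.1 kcal/mol, from 4.7 kcal/mol to 7.8 kcal/mol.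

Next I go to the transition states, and I begin at the changed carbon. In the optimised structures, S2-C9 at the transition state of the isopropoxy member, 3.00 Å, is longer than that bond at the transition state of the dimethylcarbamoyl member, 2.83 Å. I move on to the other end of the reacting pair and take both distances in each structure. The dimethylcarbamoyl saddle point has 2.23 Å for C7-C3 and 2.83 Å for S2-C9 at the transition state of the dimethylcarbamoyl member. The isopropoxy saddle point has 2.22 Å for C7-C3 and 3.00 Å for S2-C9 at the transition state of the isopropoxy member.

Distances alone leave out how far each bond has travelled, and I want that as well. I settle the scale: by bond order is meant the Wiberg bond order in the IAO basis, at B3LYP-D3(BJ)/def2-SVP. Setting the two members side by side, the two members are about the same in the C7-C3 distance, the share of its change in bond order that C7-C3 has made and the share of its change in bond order that S2-C9 has made, all at the transition state. I note the place on the path too: the transition state is early in both members.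

Where does each member end up? I go to the far side of the step, the finished ring. For the products, the reaction energy in electronic energy between the separate, relaxed molecules of the two sides at ωB97M-V/def2-TZVP//B3LYP-D3(BJ)/def2-SVP in the gas phase for the dimethylcarbamoyl member, -53.7 kcal/mol, is lower than that for the isopropoxy member, -50.9 kcal/mol.

I take the pair of barriers once again, now from the geometry's own functional. In that calculation, the barrier in electronic energy above the separated molecules at B3LYP-D3(BJ)/def2-SVP in the gas phase for the dimethylcarbamoyl member, -0.1 kcal/mol, is lower than that for the isopropoxy member, 2.6 kcal/mol.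

One question remains, and I put it plainly. Does the barrier go along with the S2-C9 distance in this pair?

In this pair the lower barrier in electronic energy above the separated molecules at ωB97M-V/def2-TZVP//B3LYP-D3(BJ)/def2-SVP in the gas phase goes with the shorter S2-C9 distance at the transition state.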